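The reactant end of the path, before any bond has started to change, has one molecule in it, `CC(=O)OCC1=C(C)CS(=O)(=O)C1`. The step in full is `CC(=O)OC[C:3]1=[C:7](C)[CH2:6][S:9](=O)(=O)[CH2:1]1>>CC(=O)OC[C:3]([C:7](C)=[CH2:6])=[CH2:1].O=[S:9]=O`. As drawn, from left to right, this step is a cheletropic loss of sulfur dioxide from a 3-sulfolene to a diene.

What is the ring of the reactant made of? Five atoms close it: going round, C1, C3, C7, C6 and S9, with S9 joined back to C1. S9 is the one atom of the ring that is not carbon, and it bears two oxygens, each doubly bonded to it and neither part of the ring. C3 and C7 are joined by the one double bond in the ring. C1 and C6 are methylene carbons, and each is bonded to S9 and to one carbon of that double bond.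

What do the reacting atoms bear? C7 bears a methyl group. C3 bears an acetoxymethyl group: a methylene carbon, then an oxygen, then the carbonyl carbon of an acetyl group. C1 and C6 carry hydrogens alone, two each. C1 stands next to the carbon with the ester arm, and C6 stands next to the carbon with the methyl group. The two carbons bonded to the sulfur are therefore different as drawn.

Which bonds break? Two bonds break, and both run to the sulfur: C6-S9 breaks, and C1-S9 breaks. No new bond forms between atoms that were apart in the reactant.

Which bonds change their order? Three carbon-carbon bonds stay in place and change in order. C6-C7 rises to a double bond. C3-C1 rises to a double bond. C7-C3 drops to a single bond. Read along the chain C6, C7, C3, C1, the sequence single, double, single becomes double, single, double.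

What stands at the product end? S9 leaves with its two oxygens as `O=S=O`. The four carbons remain joined as the diene `[CH2:6]=[C:7](C)[C:3](=[CH2:1])COC(C)=O`, in which C1 and C6 are the methylene ends and C3 and C7 are the two inner carbons. The acetoxymethyl group remains on C3 and the methyl group on C7, and no bond inside either group is among those that change.

Energies are electronic, at B3LYP-D3(BJ)/def2-SVP in the gas phase, counted from the minimum at the reactant end of the path; how far a bond has come means the share made of its change in Wiberg bond order between the path's two ends. This step's barrier is 17.0 kcal/mol and its reaction energy +0.9 kcal/mol. At the saddle point C6-S9 measures 2.19 Å (bond order 0.42) and C1-S9 measures 2.39 Å (bond order 0.31).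

The 408 steps of its class, computed alike, have a median of 54% for how far the two breaking bonds have come at the saddle point, and eight of ten lie between 50% and 58%; here it is 54% on the mean: this step lies inside that span. These steps split at their median reaction energy, +1.1 kcal/mol: the half with the lower reaction energies has its saddle points at a median of 54%, the other half at 55%: in this class the two halves do not part clearly; this step is of the half with the lower reaction energies. Beside two other classes computed alike, from the most downhill on, each with its median reaction energy and the median of how far the bonds have come at its saddle points: an intramolecular Diels-Alder reaction, 166 steps: -36.3 kcal/mol, 35%; a 1,3-dipolar cycloaddition of an azimine to an alkene, 45 steps: -26.9 kcal/mol, 39%; this step's class, 408 steps: +1.1 kcal/mol, 54%. A basis as small as def2-SVP describes oxidised sulfur poorly. With the geometries unchanged, a better level, ωB97M-V/def2-TZVP, gives this step a barrier of 32.1 kcal/mol. For steps of this kind ωB97M-V/def2-TZVP puts the reaction energy about 13 kcal/mol higher than B3LYP-D3(BJ)/def2-SVP does, which would make it about +14 kcal/mol for this step. At ωB97M-V/def2-TZVP the median reaction energy for this step's class would be about +14 kcal/mol in place of +1.1 kcal/mol.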